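The bonds to be made and changed are read from the labelled atoms of the reaction `C/[N+:5]([O-:7])=[CH:1]/C#N.CCN(C)[C:9]#[N:2]>>CCN(C)[C:9]1=[N:2][C@H:1](C#N)[N:5](C)[O:7]1`. The molecule on the left is a nitrone. Its nitrogen, N5, carries a formal positive charge, a methyl group and O7, which carries a formal negative charge. N5 is double-bonded to C1, and C1 bears one hydrogen and a cyano group. The molecule on the right is a cyanamide: C9 is triple-bonded to the terminal nitrogen N2, and its other neighbour is an amino nitrogen with one methyl and one ethyl group. C1 and O7, the two ends of the nitrone, add across the triple bond of the partner. C1-N2 forms between the nitrone carbon and the terminal nitrogen, and O7-C9 forms between the nitrone oxygen and the carbon of the partner. In the same step, C1-N5 drops to a single bond and N2-C9 drops to a double bond, and no bond breaks outright. The two new bonds close a ring of five atoms. C1 is now a stereocentre as drawn, and N5 and O7 are now neutral as drawn.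

This reaction's class has a card (a summary in numbers, counted over reactions of one class), which rests on 32 reactions of our own computing; each is, as drawn, a 1,3-dipolar cycloaddition of a nitrone to a nitrile; all of them pair a nitrone with a cyanoformate ester, a carbamoyl cyanide, a sulfonyl cyanide or an N,N-disubstituted cyanamide. At ωB97M-V/def2-TZVP//B3LYP-D3(BJ)/def2-SVP in the gas phase, all energies are electronic; a barrier counts from the separated molecules. The card's barriers have a median of 7.8 kcal/mol; eight of ten lie between 3.2 kcal/mol and 12.9 kcal/mol. Estimating each member by the median of all the others gives a mean absolute error of 3.6 kcal/mol, and 19% of the members come out within two kcal/mol. The estimate for this reaction is 7.4 kcal/mol: the median of the members beside it. This reaction's barrier from the calculation itself is 12.9 kcal/mol. Against the card's middle eight tenths this barrier lies at the span's upper edge, within 0.1 kcal/mol of that end. The estimate stands 5.5 kcal/mol too low, which is larger than the 3.6 kcal/mol that the card errs by on the mean. At the saddle point, eight of ten of the card's reactions show C1-N2 at 1.98 Å to 2.14 Å; estimate 2.07 Å, calculation 2.04 Å; eight of ten of the card's reactions show O7-C9 at 1.76 Å to 1.98 Å; estimate 1.82 Å, calculation 1.98 Å.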